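Let us put `[H]/[N:8]=[NH+]\[C:4](N)=[N:5]/[CH2-:2]` on the board and read it as drawn. C2 is a methylene end that carries a formal negative charge, and its only heavy neighbour is N5. N5 is doubly bonded to C4, and C4 bears an amino group and a protonated nitrogen with a formal positive charge. That nitrogen is doubly bonded to N8, the terminal atom, which holds one hydrogen. We have a chain of five atoms with C2 at one end and N8 at the other, and the two formal charges sit inside the same molecule.

Now the product, `N[C:4]1=[N:5][CH2:2][NH:8]N1`. The ring as drawn has five members, and the formal charges are gone. The one new bond is C2-N8, which forms and closes the chain on itself. The amino group stays on C4 throughout and takes no part in the bond that is made.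

The whole step on one line is `[H]/[N:8]=[NH+]\[C:4](N)=[N:5]/[CH2-:2]>>N[C:4]1=[N:5][CH2:2][NH:8]N1`.

The saddle point and the minima on both sides of it were optimised at B3LYP-D3(BJ)/def2-SVP, and each of the other two levels is a single point on those structures. What do we want to know? How high is the barrier to closing C2-N8 at the geometry's own level? What does each of the other levels give for it? And how far does the reaction energy differ between them?

Before any energy goes on the board we fix the convention: barriers are counted from the minimum at the reactant end of the path; unless something else is named they are given in electronic energy, in the gas phase, at B3LYP-D3(BJ)/def2-SVP.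

We take the barrier across the three levels in turn: the barrier in electronic energy above the minimum at the reactant end of the path in the gas phase, always with the saddle point and the minima on both sides as optimised at B3LYP-D3(BJ)/def2-SVP, comes to 1.7 kcal/mol at B3LYP-D3(BJ)/def2-SVP, 1.7 kcal/mol at M06-2X/def2-TZVP and 0.1 kcal/mol at ωB97M-V/def2-TZVP.

The reaction energies get their own corner of the board. At the geometry's own level the ring closure has a -43.2 kcal/mol reaction energy in electronic energy between the minima at the two ends of the path at B3LYP-D3(BJ)/def2-SVP in the gas phase. The next level in our order yields a -52.2 kcal/mol reaction energy in electronic energy between the minima at the two ends of the path at M06-2X/def2-TZVP//B3LYP-D3(BJ)/def2-SVP in the gas phase. The third one yields a -54.8 kcal/mol reaction energy in electronic energy between the minima at the two ends of the path at ωB97M-V/def2-TZVP//B3LYP-D3(BJ)/def2-SVP in the gas phase.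

Now we write the shifts against the geometry's own level, keeping the same order. For the barrier, going from B3LYP-D3(BJ)/def2-SVP to M06-2X/def2-TZVP//B3LYP-D3(BJ)/def2-SVP, in electronic energy in the gas phase, moves the barrier, counted from the minimum at the reactant end of the path, by 0.0 kcal/mol, which counts as about the same. Then, going from B3LYP-D3(BJ)/def2-SVP to ωB97M-V/def2-TZVP//B3LYP-D3(BJ)/def2-SVP, in electronic energy in the gas phase, lowers the barrier, counted from the minimum at the reactant end of the path, by 1.6 kcal/mol.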